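`CC(=O)c1cc[c:7]([O:9]/[C:6](C(F)(F)F)=[N:1]/C)cc1`

The bonds to make and break, C7-N1 and C7-O9, belong to this reaction: `CC(=O)c1cc[c:7]([O:9]/[C:6](C(F)(F)F)=[N:1]/C)cc1>>CC(=O)c1cc[c:7]([N:1](C)[C:6](C(F)(F)F)=[O:9])cc1`. The step drawn here, read from left to right, is a Chapman rearrangement.

What is the starting molecule? It is an aryl imidate. A six-membered carbon ring carries an acetyl group on one carbon and, on the carbon across the ring from it, the oxygen O9; that ring carbon is C7. O9 links C7 to C6, and C6 has a double bond to N1.

What sits at the reacting atoms besides these links? C7 has two ring carbons as neighbours and bears no hydrogen. C6 bears a trifluoromethyl group, and its three bonding partners are O9, N1 and that group. N1 bears a methyl group and, in the reactant, has no bond to the ring. The chain of reacting atoms reads C7, O9, C6, N1, and the acetyl group stands outside it, across the ring.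

Which atoms change partners? C7 and N1 do: C7-N1 forms, C7-O9 breaks, and the ring carbon C7 now bears N1 where it bore O9. O9 and N1 both remain bonded to C6.

What becomes of the bonds at C6? O9-C6 rises to a double bond and C6-N1 drops to a single bond. O9 is now the carbonyl oxygen of an amide, `CC(=O)c1cc[c:7]([N:1](C)[C:6](=[O:9])C(F)(F)F)cc1`, and N1 has three single bonds, to C7, C6 and its methyl group.

Geometries from B3LYP-D3(BJ)/def2-SVP; on them electronic energies in the gas phase, barriers from the reactant at its lowest located minimum. The barrier of this step: 42.0 kcal/mol at B3LYP/def2-SVP; 41.8 kcal/mol at B3LYP-D3(BJ)/def2-SVP; the move, -0.2 kcal/mol. Of its class 117 steps are computed alike: for them that move has a median of -0.3 kcal/mol, and eight of ten lie between -1.6 kcal/mol and +0.2 kcal/mol: this step lies inside that span. The class's median move, -0.3 kcal/mol, is small: what counts on a next step of this class computed alike is the allowance: the barrier at B3LYP/def2-SVP with the median added came within 1.3 kcal/mol of the barrier at B3LYP-D3(BJ)/def2-SVP in eight of ten or more of these steps. On this step itself 42.0 kcal/mol with the median added gives 41.7 kcal/mol, 0.1 kcal/mol from the 41.8 kcal/mol at B3LYP-D3(BJ)/def2-SVP: within that allowance; without the median added the miss is 0.2 kcal/mol; this step is itself among the 117 steps counted.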